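`C[N+:5](=[CH2:9])[CH-:10]/[CH:1]=[C:8](/c1ccccc1F)[CH3:3]`

Student: How does the hydrogen shift in this ylide actually go?

Tutor: At the top of the climb, where does H3 stand between C3 and C9? Start from the drawing: `C[N+:5](=[CH2:9])[CH-:10]/[CH:1]=[C:8](/c1ccccc1F)[CH3:3]>>C[N:5]([CH3:9])/[CH:10]=[CH:1]\[C:8](c1ccccc1F)=[CH2:3]`

As drawn, from left to right, this step is a [1,6] shift of hydrogen from a methyl group, cis to the dipole on the far carbon of the vinyl group, to the methylene end of a vinyl azomethine ylide, giving an N-methyl-1-aminodiene.

Now read the left side. N5 carries the formal positive charge, a methyl group and a double bond to C9. It is also bonded to C10, which carries the formal negative charge. C10 is joined to C1, and C1 has a double bond to C8. C8 bears a benzene ring with a fluorine on it and the methyl carbon C3, which holds H3.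

Compare that with the right side. H3-C9 forms and H3-C3 breaks. As drawn, C3-C8 and C1-C10 each rise to a double bond, while C8-C1 and N5-C9 each drop to a single bond, leaving a neutral molecule.

So what does the saddle point look like? The optimised structure has 1.51 Å for H3-C9 and 1.28 Å for H3-C3 at the transition state.

How far has each bond come? To answer that, a word on terms: by bond order is meant the Wiberg bond order in the IAO basis, by charge the IAO charge, at B3LYP-D3(BJ)/def2-SVP. The transition state has a bond order of 0.36 for H3-C9 at the transition state and a bond order of 0.58 for H3-C3. H3-C9 has made 34% of its change in bond order, and H3-C3 has made 35% of its change in bond order. Which of the two has come further? At the transition state, H3-C3 and H3-C9 are about equally far along.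

What about the chain between the two ends? There the calculation has a bond order of 1.38 for C8-C1 at the transition state and a bond order of 1.45 for C1-C10.

Does the charge on the travelling hydrogen change on the way up? H3 carries 0.13 e on H3 at the reactant end of the path and 0.13 e on H3 at the transition state.

Where does this point lie between reactant and product? The saddle point is early, and the path has a single stage.

That leaves the energy. For all that comes now, the level is ωB97M-V/def2-TZVP//B3LYP-D3(BJ)/def2-SVP in the gas phase, the energies are given in electronic energy and a barrier is counted from the minimum at the reactant end of the path, unless something else is named. How high is the climb? It comes out as a barrier of 5.7 kcal/mol above the minimum at the reactant end of the path, in electronic energy at ωB97M-V/def2-TZVP//B3LYP-D3(BJ)/def2-SVP in the gas phase.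

And where does the step end? The diene product lies at a -25.0 kcal/mol reaction energy between the minima at the two ends of the path, in electronic energy at ωB97M-V/def2-TZVP//B3LYP-D3(BJ)/def2-SVP in the gas phase.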